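At the saddle point of this step, which of the two bonds to silicon has come further, and what does the passage cost?

The step as drawn: `FC(F)(F)O/[CH:8]=[CH:3]/[CH2:9][SiH3:5]>>FC(F)(F)O[C@H:8]([CH:3]=[CH2:9])[SiH3:5]`. The step drawn here, read from left to right, is a 1,3-silyl shift of an allylsilane.

Reading the drawing first. In the reactant, C8 carries the trifluoromethoxy group through oxygen, plus one hydrogen, and is double-bonded to C3. C3 is joined to the methylene carbon C9, and C9 holds the silyl group through Si5. In the product, Si5 is bonded to C8, which now has four different neighbours: hydrogen, oxygen, silicon and C3. C9 has become a methylene end. So Si5-C9 breaks and Si5-C8 forms. C3-C8 drops to a single bond and C9-C3 rises to a double bond.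

Open questions for myself: how stretched are the two bonds to silicon at the saddle point, where does the carbon chain stand by then, and does charge shift on the silicon and the two end carbons?

The two ends of the path give the reference: the reactant has an Si5-C9 distance of 1.90 Å at the reactant end of the path, and the product has an Si5-C8 distance of 1.92 Å at the product end of the path. The optimised saddle point has 2.31 Å for Si5-C8 and 2.36 Å for Si5-C9 at the transition state.

Now the bonding. Charges are IAO charges and bond orders are Wiberg bond orders in the IAO basis, at B3LYP-D3(BJ)/def2-SVP. Silicon is held at the saddle point by Si5-C8 with a bond order of 0.26 at the transition state and Si5-C9 with a bond order of 0.24. Along the carbon chain the same structure has C9-C3 with a bond order of 1.31 and C3-C8 with a bond order of 1.25.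

How far has each bond to silicon come? Si5-C8 has made 28% of its change in bond order, while Si5-C9 has made 75% of its change in bond order. Si5-C9 is further along than Si5-C8 at the transition state.

And where does that leave the saddle point between the two ends? On average the two forming and breaking bonds stand at 52% of their change in bond order at the transition state, and this is a central transition state. Does the path stop anywhere on the way? The path has a single stage.

Next, the charges. Silicon shows a charge of 0.63 e on Si5 at the reactant end of the path and a charge of 0.74 e on Si5 at the transition state. The carbon it leaves shows a charge of -0.51 e on C9 at the reactant end of the path and a charge of -0.44 e on C9 at the transition state. The carbon it joins shows a charge of 0.02 e on C8 at the reactant end of the path and a charge of -0.13 e on C8 at the transition state.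

Now the cost. Energies are given in electronic energy at M06-2X/def2-TZVP//B3LYP-D3(BJ)/def2-SVP in the gas phase, unless something else is named, and a barrier is counted from the minimum at the reactant end of the path. How high is the climb? The barrier in electronic energy above the minimum at the reactant end of the path in the gas phase, always with the saddle point and the minima on both sides as optimised at B3LYP-D3(BJ)/def2-SVP, comes to 53.7 kcal/mol at B3LYP-D3(BJ)/def2-SVP, 54.6 kcal/mol at B3LYP/6-31G(d), 51.9 kcal/mol at M06-2X/6-31G(d), 52.0 kcal/mol at ωB97M-V/def2-TZVP and 50.7 kcal/mol at M06-2X/def2-TZVP.

Does a continuum medium change that picture? Going from the gas phase to the SMD (solvation model based on density) continuum model of acetonitrile at B3LYP-D3(BJ)/def2-SVP, in electronic energy, moves the barrier, counted from the reactant at its lowest located minimum, by 0.6 kcal/mol, which counts as about the same.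

Where does the step end? It closes with a 5.2 kcal/mol reaction energy in electronic energy between the minima at the two ends of the path at M06-2X/def2-TZVP//B3LYP-D3(BJ)/def2-SVP in the gas phase.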